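`C[c:5]1c(=O)o[cH:2][cH:1][cH:6]1.CS[C:7]#[CH:3]>>CS[C:7]1=[CH:3][C@@:5]2(C)C(=O)O[C@@H:2]1[CH:1]=[CH:6]2`

`C[c:5]1c(=O)o[cH:2][cH:1][cH:6]1.FC(F)(F)[C:7]#[CH:3]>>C[C@:5]12C(=O)O[C@H:2]([CH:1]=[CH:6]1)[C:7](C(F)(F)F)=[CH:3]2`

One class holds both reactions shown: taken from left to right as drawn, either one is a Diels-Alder reaction of a 2-pyrone with an alkyne.

Both reactions begin from the same pyrone, `C[c:5]1[cH:6][cH:1][cH:2]oc1=O`, which carries its methyl group on C5. On the left-hand side of the methylthio member, that pyrone stands beside `C#CSC`; on the left-hand side of the trifluoromethyl member, it stands beside `C#CC(F)(F)F`. The right-hand side of each reaction is a single bridged lactone: `CSC1=C[C@]2(C)C=C[C@H]1OC2=O` for the methylthio member and `C[C@@]12C=C[C@@H](OC1=O)C(C(F)(F)F)=C2` for the trifluoromethyl member.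

Two bonds on the right-hand side are absent on the left in both reactions: C5-C3 and C2-C7. The triple bond C3-C7 is gone, and a double bond stands between those two atoms. The ring double bonds C5-C6 and C1-C2 are also gone: each drops to a single bond, while C6-C1 rises to a double bond.

The one group that changes is the group on C7: a methylthio group, bound through sulfur, or a trifluoromethyl group, bound through its carbon. On the left-hand side, it sits on the alkyne carbon C7, whose neighbour C3 bears hydrogen. On the right-hand side, it sits on C7 again, now the atom that holds the new C2-C7 bond and the double bond to C3. On either side, the group stands directly on an atom whose bonds change.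

Gas phase and electronic energy are common to the four reaction energies; one definition serves both members: right-hand side less left-hand side, taken between the separate, relaxed molecules of the two sides; at neither level is a structure relaxed again: reactants and products stand as optimised at B3LYP-D3(BJ)/def2-SVP; which member has the lower, that is the more negative, reaction energy is said only for differences above 1.0 kcal/mol. The methylthio member's reaction energy at B3LYP-D3(BJ)/def2-SVP amounts to -38.1 kcal/mol, the trifluoromethyl member's to -42.6 kcal/mol: a difference of 4.5 kcal/mol, and the trifluoromethyl member lies lower. At B3LYP-D3(BJ)/def2-TZVP, -31.4 kcal/mol is computed as the reaction energy of the methylthio member, -35.4 kcal/mol as that of the trifluoromethyl member: a difference of 4.0 kcal/mol, and the trifluoromethyl member lies lower. The trifluoromethyl member's reaction energy less the methylthio member's equals the energy of an exchange on paper, in which the trifluoromethyl member's reaction runs forwards and the methylthio member's backwards. Between B3LYP-D3(BJ)/def2-SVP and B3LYP-D3(BJ)/def2-TZVP the shifts in reaction energy are +6.7 kcal/mol for the methylthio member, +7.2 kcal/mol for the trifluoromethyl member; the difference reads -4.5 kcal/mol at B3LYP-D3(BJ)/def2-SVP and -4.0 kcal/mol at B3LYP-D3(BJ)/def2-TZVP and so changes by 0.5 kcal/mol. The count for this class covers 533 pairs built from 315 reactions: a pair's difference changes by a median of 0.5 kcal/mol, against 7.0 kcal/mol for a reaction energy alone, both as sizes; in eight pairs out of ten the change is 1.0 kcal/mol or less; of 414 pairs with a lower member at B3LYP-D3(BJ)/def2-SVP, that member is still the lower at B3LYP-D3(BJ)/def2-TZVP in 377, the other one in none, and the call is too close in 37; that count includes this pair. On a further pair from this class, the difference at B3LYP-D3(BJ)/def2-TZVP can be put equal to the one at B3LYP-D3(BJ)/def2-SVP, a rule that is off by 1.0 kcal/mol or less eight times out of ten; of the 414 ranked pairs the ranking survives in 377; for a single reaction energy the median shift is 7.0 kcal/mol, two times the difference's 0.5 kcal/mol or more; the accuracy of either level is not what these counts test. This pair's own difference changes by 0.5 kcal/mol between the two settings, within the rule's 1.0 kcal/mol; the ranking is the same both times: the trifluoromethyl member lies lower at B3LYP-D3(BJ)/def2-SVP and at B3LYP-D3(BJ)/def2-TZVP.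

How often such an estimate holds was counted on some computed cases of the class; for further cases it may hold less often.

B3LYP-D3(BJ)/def2-TZVP puts the reaction energies too high: on the same geometries ωB97M-V/def2-TZVP gives -40.3 kcal/mol for the methylthio member and -45.0 kcal/mol for the trifluoromethyl member.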